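Read the groups on the reacting carbons in the drawing: `FC(F)[C:7](/[CH:2]=[CH:6]/COC[CH:8]=[CH2:5])=[CH2:3]>>FC(F)[C:7]1=[CH:2][C@@H:6]2COC[C@@H:8]2[CH2:5][CH2:3]1`. The difluoromethyl group sits on C7, an inner carbon of the chain that runs C3, C7, C2, C6. C3 is a bare methylene end at one terminus of that chain. C6, at the other terminus, carries a methylene that leads through an oxygen and a second methylene to C8. C8 is double-bonded to C5, another bare methylene end. As drawn, from left to right, this step is an intramolecular Diels-Alder reaction.

Two bonds form, C6-C8 and C3-C5. C2-C7 rises to a double bond. C6-C2 drops to a single bond, C7-C3 drops to a single bond, and C8-C5 drops to a single bond. The product as drawn holds a six-membered carbon ring fused to a five-membered ring that contains the oxygen.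

The forecaster judged both reacting units to be unactivated. It reasoned that the difluoromethyl group would do little to ease the barrier, since its carbon would form no new bond. It also reasoned that the tether would hold the reacting ends near each other, but that its short length would cost energy. The forecaster concluded that the barrier would get no special help from either unit. The tether should pin C6 and C8 close together from the outset, and the forecaster expected C6-C8 to change before C3-C5 for that reason. The forecaster expected a central transition state, midway between reactant and product. It reasoned that the path would run in one stage with no intermediate.

Now for the calculation, where unless something else is named, an energy here is an electronic energy at B3LYP-D3(BJ)/def2-SVP in the gas phase and a barrier is counted from the minimum at the reactant end of the path. In the same way, the charges are IAO charges and the bond orders are of Wiberg's kind, in the IAO basis.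

The two bonds to watch on the climb are C6-C8 and C3-C5. 26% of the way along the stretch of the path in which the bonds change, the electronic energy at B3LYP-D3(BJ)/def2-SVP in the gas phase lies 13.1 kcal/mol above the minimum at the reactant end of the path; C6-C8 measures 2.50 Å (bond order 0.12), C3-C5 measures 2.42 Å (0.17).

Where does the transition state lie? The transition state comes at 44% of the stretch of the path in which the bonds change. The blind forecast that the transition state would be central does not hold: early or late is judged here by the bond orders: on average the two forming bonds have come 33% of their way at the transition state (early under 40%, late over 60%), which makes it early; the place on the way, in per cent of the stretch, is a second measure.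

How high is the climb? The calculation puts it at a 21.1 kcal/mol barrier above the minimum at the reactant end of the path, in electronic energy at ωB97M-V/def2-TZVP//B3LYP-D3(BJ)/def2-SVP in the gas phase. Beside it stands a 16.2 kcal/mol barrier above the minimum at the reactant end of the path, in electronic energy at B3LYP-D3(BJ)/def2-SVP in the gas phase. The blind forecast of 26.0 kcal/mol for the barrier in electronic energy above the minimum at the reactant end of the path at B3LYP-D3(BJ)/def2-SVP in the gas phase turned out 9.8 kcal/mol too high.

Do C6-C8 and C3-C5 change together or one after the other? C6-C8 has made half of its change by 57% of the stretch of the path in which the bonds change, and C3-C5 has made half of its change by 51% of that stretch. The blind forecast that C6-C8 would change before C3-C5 along the path has the numbers leaning against it: they put C3-C5 ahead, though not by enough on every measure for a firm call.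

On the form of the path as a whole, the forecast that the path would run in one stage holds: the path runs in one stage.

Next, read C6-C8 and C3-C5 once more. 97% of the way along the stretch of the path in which the bonds change, the electronic energy at B3LYP-D3(BJ)/def2-SVP in the gas phase lies 27.0 kcal/mol below the minimum at the reactant end of the path; C6-C8 measures 1.73 Å (bond order 0.90), C3-C5 measures 1.60 Å (0.97).

At 97% of that stretch the path is not yet at its end: the energy there lies 15.9 kcal/mol above the minimum at the product end of the path. The calculation gives a reaction energy that comes to -42.9 kcal/mol between the minima at the two ends of the path, in electronic energy at B3LYP-D3(BJ)/def2-SVP in the gas phase.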